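What has to happen in `[CH:6]#[N+:8][NH-:2].C[C:7]#[C:9]C#N>>C[c:7]1[cH:6][n:8][nH:2][c:9]1C#N`, and how high is the barrier for it?

Start with the bonds. Two new bonds have to be made, C6-C7 and N2-C9, and no bond is broken outright. Two triple bonds give up order: with the ring of the product written in alternating single and double bonds, C6-N8 drops to a double bond and C7-C9 drops to a double bond.

Now take each molecule in turn. `[CH:6]#[N+:8][NH-:2]` is a chain of three heavy atoms. C6 carries one hydrogen and a triple bond to N8, N8 bears a formal positive charge, and N2 bears a formal negative charge and one hydrogen. The two ends of this chain are C6 and N2, and those are the atoms that take on new partners. `C[C:7]#[C:9]C#N` has its triple bond between C7 and C9, with a methyl group on C7 and the cyano group on C9. So the ends of the three-atom chain join the two carbons of that triple bond: C6 bonds to the methyl-bearing C7, and N2 bonds to the cyano-bearing C9. At the saddle point the reacting atoms form a ring of five atoms.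

The product `C[c:7]1[cH:6][n:8][nH:2][c:9]1C#N` has a five-membered ring, running N2, N8, C6, C7, C9 and back to N2. The formal charges on N8 and N2 are gone as drawn. C6 and N2 each keep their hydrogen, and the methyl group and the cyano group come through untouched.

No structure was relaxed in a solvent: each number there rests on single points at the gas-phase geometries and is set against the gas phase; energies are electronic, at B3LYP-D3(BJ)/def2-SVP, the barrier counted from the complex of the two partners; 0.5 kcal/mol or less counts as about the same. The calculation gives a barrier of 11.2 kcal/mol in the gas phase. For acetonitrile, the conductor-like model lowers the barrier by 2.4 kcal/mol; SMD lowers it by 2.4 kcal/mol. For toluene, the conductor-like model lowers the barrier by 1.2 kcal/mol; SMD lowers it by 1.1 kcal/mol. Of the two solvents in the conductor-like model, acetonitrile gives the lower barrier, by 1.2 kcal/mol. The charges are IAO charges. The labelled atoms are C6, N8 and N2 of the three-atom chain and C7 and C9 of the carbon triple bond, and at them C6-C7 and N2-C9 form while C6-N8 and C7-C9 give up their triple bonds. At the transition state the labelled atoms bear 0.29 e less charge, signs aside, than at the reactant end of the path. Of every 100 steps computed alike whose labelled atoms bear over 0.10 e less charge, signs aside, at the transition state, acetonitrile in the conductor-like model lowers the barrier in 31, leaves it about the same in 36 and raises it in 33: this step is one of the 31 with the lower barrier; in SMD acetonitrile lowers this step's barrier.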